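I start with the drawn reactant, `CC(C)[C:5]([CH2:8][O:3][CH:7]=[CH2:9])=[CH2:2]`. C5 carries an isopropyl group and sits between the methylene C8 and the terminal methylene C2. C8 hangs on O3, and O3 hangs on the vinyl unit made of C7 and C9. No further group sits on C7, C9 or C2. The product is `CC(C)[C:5](=[CH2:8])[CH2:2][CH2:9][CH:7]=[O:3]`. I commit to the bond changes. C9-C2 forms. O3-C8 breaks. C7-O3 rises to a double bond, and so does C8-C5. C9-C7 drops to a single bond, and so does C5-C2. At the transition state the reacting atoms form a ring of six atoms, a chair.

What would one expect from the structures alone? The forecaster reasoned that the isopropyl group on C5 is neither at a terminus nor on an atom of the σ bonds being made and unmade, so it should trim the barrier only slightly. The forecaster judged that the unsubstituted vinyl part would offer no acceleration, so the barrier should stay close to that of the unsubstituted parent ether. For the reaction energy, the forecaster argued that trading an ether bond and an alkene for a carbon-carbon single bond and a carbonyl should release energy.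

Now I need an energy, and a convention for it: what follows is electronic energy at ωB97M-V/def2-TZVP on geometries from B3LYP-D3(BJ)/def2-SVP in the gas phase wherever nothing else is named, with each barrier counted from the reactant at its lowest located minimum. For the saddle point I get a barrier in electronic energy above the reactant at its lowest located minimum at ωB97M-V/def2-TZVP//B3LYP-D3(BJ)/def2-SVP in the gas phase that comes to 34.2 kcal/mol. On that height, the blind forecast of 28.0 kcal/mol for the barrier in electronic energy above the reactant at its lowest located minimum at ωB97M-V/def2-TZVP//B3LYP-D3(BJ)/def2-SVP in the gas phase was 6.2 kcal/mol too low. The energy change across the step comes next. The blind forecast of -19.0 kcal/mol for the reaction energy in electronic energy between the separate, relaxed molecules of the two sides at ωB97M-V/def2-TZVP//B3LYP-D3(BJ)/def2-SVP in the gas phase was 2.8 kcal/mol too low.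

Next I change the kind of energy, one move at a time. With vibrations at their lowest level added, going from electronic energy to electronic energy with zero-point energy at B3LYP-D3(BJ)/def2-SVP in the gas phase lowers the barrier, counted from the reactant at its lowest located minimum, by 1.6 kcal/mol. Then the thermal part: going from electronic energy to enthalpy at B3LYP-D3(BJ)/def2-SVP in the gas phase lowers the barrier, counted from the reactant at its lowest located minimum, by 1.9 kcal/mol. Then the free energy, where going from electronic energy to free energy (harmonic, 1 atm) at B3LYP-D3(BJ)/def2-SVP in the gas phase moves the barrier, counted from the reactant at its lowest located minimum, by 1.0 kcal/mol, which counts as about the same. With the low modes treated differently, going from electronic energy to free energy (low modes after Grimme, 1 atm) at B3LYP-D3(BJ)/def2-SVP in the gas phase lowers the barrier, counted from the reactant at its lowest located minimum, by 1.1 kcal/mol. The standard state of a free energy for a dissolved species is a fixed reference concentration in place of a fixed reference pressure. With that state chosen, the calculation gives a barrier in free energy (low modes after Grimme, 1 M) above the reactant at its lowest located minimum at ωB97M-V/def2-TZVP//B3LYP-D3(BJ)/def2-SVP in the gas phase that comes to 33.1 kcal/mol.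

Finally I move the starting point of the count to the other minimum, and the same saddle point has a barrier in electronic energy above the minimum at the reactant end of the path at ωB97M-V/def2-TZVP//B3LYP-D3(BJ)/def2-SVP in the gas phase that comes to 32.4 kcal/mol.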